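`C[N+:5](=[CH2:2])[C-:6](C(F)(F)F)[C:9](C(F)F)=[O:1]`

A: The one change sits on C9: a difluoromethyl group in one member, a propyl group in the other. Everything else is the same. The difluoromethyl member is drawn as `C[N+:5](=[CH2:2])[C-:6](C(F)(F)F)[C:9](C(F)F)=[O:1]>>C[N:5]1[CH2:2][O:1][C:9](C(F)F)=[C:6]1C(F)(F)F`, and the propyl member starts from `C=[N+](C)[C-](C(=O)CCC)C(F)(F)F`.

B: Read the drawing for me. What carries the formal charges, and what must change?

A: N5 is positive and doubly bonded to the methylene end C2. C6 is negative and bears the trifluoromethyl group, and C9 joins C6 to O1. C2-O1 forms and closes the ring of O1, C2, N5, C6 and C9. In the same step C9-O1 drops to a single bond, C6-C9 rises to a double bond and N5-C2 drops to a single bond.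

B: And the varied group, relative to those atoms?

A: It stands directly on C9, the neighbour of O1, and O1 is the atom that takes the new bond. C9 itself keeps the same neighbours from start to finish.

B: Then two things are open. How high is the barrier in each member, and where along the path does each transition state stand?

A: For the energies, unless the sentence names something else, read every energy as electronic energy at ωB97M-V/def2-TZVP on geometries from B3LYP-D3(BJ)/def2-SVP in the gas phase and every barrier as measured from the reactant at its lowest located minimum. Across the pair, from the propyl member to the difluoromethyl member the barrier in electronic energy above the reactant at its lowest located minimum at ωB97M-V/def2-TZVP//B3LYP-D3(BJ)/def2-SVP in the gas phase goes up by 1.9 kcal/mol, from 1.3 kcal/mol to 3.2 kcal/mol.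

B: And the position of the transition state?

A: The bond orders are of Wiberg's kind, in the IAO basis and the charges are IAO charges, at B3LYP-D3(BJ)/def2-SVP. In the calculation, the transition state is early in both members.

B: Take the new bond, C2-O1. With the changed group right beside O1, what do its two atoms carry at the transition state?

A: The two members are about the same in the charge on C2 and the charge on O1, all at the transition state.

B: Where does each step end, once the ring is closed?

A: For the two products, the reaction energy in electronic energy between the reactant and the product, each at its lowest located minimum at ωB97M-V/def2-TZVP//B3LYP-D3(BJ)/def2-SVP in the gas phase for the propyl member, -17.5 kcal/mol, is lower than that for the difluoromethyl member, -13.5 kcal/mol.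

B: How does the barrier comparison look on the level used for the geometries?

A: The barrier in electronic energy above the reactant at its lowest located minimum at B3LYP-D3(BJ)/def2-SVP in the gas phase for the difluoromethyl member, 5.6 kcal/mol, is higher than that for the propyl member, 3.5 kcal/mol.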